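Question: for the acetyl shift `C[C:3](=O)[C:5](=O)[C:8]#[C:9]C>>C[C:3](=O)[C:9](C)=[C:8]=[C:5]=O`, what would somebody forecast from the structures alone, and what does the calculation give for the barrier, the two changing bonds and the position of the transition state?

The forecaster could see the two drawn structures, the list of bonds that change, the level of theory and the medium. It could see no energy, no length and no bond order. The reactant is `C[C:3](=O)[C:5](=O)[C:8]#[C:9]C`, the product is `C[C:3](=O)[C:9](C)=[C:8]=[C:5]=O`. In the reactant the acetyl carbon C3 is bonded to the carbonyl carbon C5, which carries the alkyne carbons C8 and C9, and C9 bears a methyl group. In the product C3 is bonded to C9, and C9, C8, C5 and the oxygen on C5 stand in a chain of cumulated double bonds. C5-C3 breaks. C3-C9 forms. C8-C9 drops to a double bond, and C5-C8 rises to a double bond. The four reacting atoms C3, C5, C8 and C9 make up a ring of four at the transition state.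

The forecaster pictured a single event in which C3 would bridge both carbons at once. It reasoned that a strong single bond between two carbonyl carbons would have to be largely given up while the new bond would be only partly made, and that the alkyne would have to bend at C8 and C9. From these demands the forecaster expected a high barrier. The forecaster thought that the carbonyl group of the migrating carbon could keep some bonding to both termini, which should keep the shift possible at all. The forecaster judged that a cumulated ketene should be less stable than the conjugated alkynyl diketone, so the product was expected to lie above the reactant. The forecaster inferred that the transition state would therefore be late, with the cumulene geometry largely developed. For the geometry it expected two partial bonds of similar length, and the forming bond was expected to be a little shorter than the breaking one.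

Now the geometry of the saddle point. The calculation gives C5-C3 at 1.81 Å and C3-C9 at 1.85 Å at the transition state. For what follows, bond orders are Wiberg bond orders in the IAO basis and charges are IAO charges, at B3LYP-D3(BJ)/def2-SVP on the data set's geometries. The calculation gives C5-C3 with a bond order of 0.50 at the transition state and C3-C9 with a bond order of 0.49. The two bonds that change order without forming or breaking appear as C8-C9 with a bond order of 2.00 and C5-C8 with a bond order of 1.19. On the share of each change: C5-C3 stands at 45% of its change in bond order, and C3-C9 stands at 52% of its change in bond order. For the pair, on average the two forming and breaking bonds stand at 48% of their change in bond order.

Next the energies, with the convention stated once: unless something else is named, an energy here is an electronic energy at B3LYP-D3/TZVP in the gas phase, and a barrier is counted from the reactant as the data set optimised it on its own. The saddle point and the energies, at B3LYP-D3/TZVP, come from the RGD1 data set, which assigned the saddle point to this reaction with a trained classifier and reports no path followed from it at a DFT level; ours, on the data set's geometries, are the bond orders and charges, at B3LYP-D3(BJ)/def2-SVP. The data set lists this step in the opposite direction: the side told here as the reactant is the one that it lists as the product, and the barrier told here is counted from the data set's own energies of the saddle point and of that side. The calculation gives a barrier of 59.4 kcal/mol in electronic energy at B3LYP-D3/TZVP in the gas phase (above the reactant as the data set optimised it on its own). Between the two sides it gives a reaction energy of -4.1 kcal/mol in electronic energy at B3LYP-D3/TZVP in the gas phase (between the molecules of the two sides, each as the data set optimised it on its own). For the back reaction it gives a reverse barrier in electronic energy at B3LYP-D3/TZVP in the gas phase (above the product as the data set optimised it on its own) that comes to 63.5 kcal/mol.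

The verdicts come item by item. On the barrier: the blind forecast of 38.0 kcal/mol for the barrier in electronic energy at B3LYP-D3/TZVP in the gas phase (above the reactant as the data set optimised it on its own) came out 21.4 kcal/mol too low. On the position of the transition state: the blind forecast that the transition state would be late does not hold: the transition state is central. On the breaking bond: the blind forecast of 2.05 Å for C5-C3 at the transition state came out 0.24 Å too long. On the forming bond: the forecast of 1.95 Å for C3-C9 came out 0.10 Å too long, which counts as a hit.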